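Note to self on this pair, starting from the drawings. First member: `O=[C:5]=[C:1](Cl)Cl.C[Si](C)(C)[C:3]#[CH:4]>>C[Si](C)(C)[C:3]1=[CH:4][C:5](=O)[C:1]1(Cl)Cl`. The ketene `O=[C:5]=[C:1](Cl)Cl` carries two chlorines on C1 and the oxygen on C5, with C1 and C5 joined by a double bond. The alkyne `[CH:4]#[C:3][Si](C)(C)C` has a trimethylsilyl group on C3 and a hydrogen on C4. Second member: `O=[C:5]=[C:1](Cl)Cl.FC(F)(F)[C:3]#[CH:4]>>O=[C:5]1[C:1](Cl)(Cl)[C:3](C(F)(F)F)=[CH:4]1`. The ketene is the same, and a trifluoromethyl group stands on C3 in place of the silicon group. Two bonds form in each member, C1-C3 and C5-C4, while C1-C5 drops to a single bond and C3-C4 drops to a double bond. Each product has a four-membered ring. So the one change sits directly on an atom that gains a bond, and C4 is its neighbour.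

The forecaster reasoned that the alkyne would act as the nucleophile toward C5 of a very electron-poor ketene. It reasoned that the barrier would depend on how willing the alkyne would be to donate and how well C3 would tolerate positive character. The forecaster thought the trifluoromethyl group would lower the occupied pi levels of the alkyne and would destabilize cationic character at C3. It judged that pairing such an alkyne with an electron-poor ketene would be a mismatch and would raise the barrier. The forecaster thought the trimethylsilyl group would raise the donor ability of the alkyne and would disperse positive charge at C3 through the silicon. It concluded that the trimethylsilyl alkyne would have the lower barrier and guessed a figure for the gap.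

The level is ωB97M-V/def2-TZVP//B3LYP-D3(BJ)/def2-SVP in the gas phase and the energies are given in electronic energy, unless something else is named; a barrier is counted from the complex of the two partners. The blind forecast that the trimethylsilyl member would have the lower barrier holds: the barrier in electronic energy above the complex of the two partners at ωB97M-V/def2-TZVP//B3LYP-D3(BJ)/def2-SVP in the gas phase for the trifluoromethyl member, 28.2 kcal/mol, is higher than that for the trimethylsilyl member, 17.6 kcal/mol. On the size of the difference, the blind forecast of 6.0 kcal/mol for the gap by which the trimethylsilyl member would lie below the other, both barriers taken in electronic energy above the complex of the two partners at ωB97M-V/def2-TZVP//B3LYP-D3(BJ)/def2-SVP in the gas phase, came out 4.6 kcal/mol too small. Set side by side, the barrier in electronic energy above the complex of the two partners at ωB97M-V/def2-TZVP//B3LYP-D3(BJ)/def2-SVP in the gas phase of the trifluoromethyl member lies 10.6 kcal/mol above that of the trimethylsilyl member.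

Now the two transition states. The bond orders are of Wiberg's kind, in the IAO basis and the charges are IAO charges, at B3LYP-D3(BJ)/def2-SVP. The group stands on C3. The bond to ask about now is C1-C3. C1-C3 at the transition state of the trifluoromethyl member, 2.88 Å, is longer than that bond at the transition state of the trimethylsilyl member, 2.79 Å. Then the other new bond: C5-C4 at the transition state of the trifluoromethyl member, 1.79 Å, is shorter than that bond at the transition state of the trimethylsilyl member, 1.84 Å. Taking each member on its own, C5-C4 is further along than C1-C3 at the transition state of the trimethylsilyl member, and C5-C4 is further along than C1-C3 at the transition state of the trifluoromethyl member. The transition state is early in both members.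

Now the charges, beginning at the atom that carries the group. The charge on C3 at the transition state of the trimethylsilyl member, -0.18 e, is more negative than that at the transition state of the trifluoromethyl member, 0.01 e. Its neighbour comes next: the charge on C4 at the transition state of the trifluoromethyl member, -0.11 e, is more positive than that at the transition state of the trimethylsilyl member, -0.15 e. Over on the ketene, the charge on C1 at the transition state of the trimethylsilyl member, -0.21 e, is more negative than that at the transition state of the trifluoromethyl member, -0.18 e, while the charge on C5 at the transition state of the trimethylsilyl member, 0.32 e, and that at the transition state of the trifluoromethyl member, 0.31 e, are about the same.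

The step closes at the drawn products: the reaction energy in electronic energy between the minima at the two ends of the path at ωB97M-V/def2-TZVP//B3LYP-D3(BJ)/def2-SVP in the gas phase for the trifluoromethyl member, -52.7 kcal/mol, is lower than that for the trimethylsilyl member, -44.9 kcal/mol.

Does the C1-C3 distance at the transition state go along with the barrier in this pair?

In this pair the lower barrier in electronic energy above the complex of the two partners at ωB97M-V/def2-TZVP//B3LYP-D3(BJ)/def2-SVP in the gas phase goes with the shorter C1-C3 distance at the transition state.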